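`c1ccc([C:2]#[N+:3][CH2-:4])cc1.Fc1c(F)c(F)c([C:1]#[CH:9])c(F)c1F>>Fc1c(F)c(F)c([C:1]2=[CH:9][CH2:4][N:3]=[C:2]2c2ccccc2)c(F)c1F`

`c1ccc([C:2]#[N+:3][CH2-:4])cc1.Fc1cc(F)cc([C:1]#[CH:9])c1>>Fc1cc(F)cc([C:1]2=[CH:9][CH2:4][N:3]=[C:2]2c2ccccc2)c1`

The pair shown is made of two reactions of a single class: from left to right as drawn, a 1,3-dipolar cycloaddition of a nitrile ylide to an alkyne each time.

Both the pentafluorophenyl member and the 3,5-difluorophenyl member start from the same nitrile ylide, `[CH2-:4][N+:3]#[C:2]c1ccccc1`: a phenyl ring on C2, then N3, then the methylene end C4. The partner on the left-hand side is a terminal alkyne each time, with a hydrogen on C9 and a fluorinated benzene ring on C1: `[CH:9]#[C:1]c1c(F)c(F)c(F)c(F)c1F` in the pentafluorophenyl member and `[CH:9]#[C:1]c1cc(F)cc(F)c1` in the 3,5-difluorophenyl member. Each right-hand side is one molecule, and it holds a five-membered ring with one nitrogen in it. Two bonds stand there that the left-hand side lacks: C2-C1 and C4-C9. They close the ring C1, C9, C4, N3, C2. Neither reaction loses a bond outright. C1-C9 is a triple bond on the left and a double bond on the right, and the carbon-nitrogen triple bond of the ylide is a double bond in the ring. The formal charges of the ylide are gone on the right.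

The one group that changes is the ring on C1. In the pentafluorophenyl member, all five free positions of that ring carry fluorine; in the 3,5-difluorophenyl member, positions three and five carry fluorine and the other three carry hydrogen. On both sides this group sits directly on C1, an atom whose bonds change: on an alkyne carbon on the left, on a ring carbon next to C2 and C9 on the right. The fluorine atoms stand further off, on the outer carbons of the group.

In the solvent model no structure is relaxed again: reactants and products stand as optimised in the gas phase; either member's reaction energy is a difference between the separate, relaxed molecules of the two sides: right-hand side less left-hand side; lower means further towards the negative; at 1.0 kcal/mol or less apart, two reaction energies are too close to call; the four reaction energies are electronic energies, computed at B3LYP-D3(BJ)/def2-SVP.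

In the gas phase the pentafluorophenyl member shows a reaction energy of -93.1 kcal/mol, the 3,5-difluorophenyl member one of -91.6 kcal/mol; the pentafluorophenyl member's reaction energy is the lower of the two, by 1.5 kcal/mol.

In a conductor-like polarizable continuum model of toluene the reaction energy of the pentafluorophenyl member is -92.9 kcal/mol and that of the 3,5-difluorophenyl member -91.3 kcal/mol; the two differ by 1.6 kcal/mol, with the pentafluorophenyl member the lower.

The 3,5-difluorophenyl member's reaction energy less the pentafluorophenyl member's equals the energy of an exchange on paper, in which the 3,5-difluorophenyl member's reaction runs forwards and the pentafluorophenyl member's backwards.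

The step from the gas phase to the conductor-like model of toluene changes the reaction energy of the pentafluorophenyl member by +0.2 kcal/mol and that of the 3,5-difluorophenyl member by +0.3 kcal/mol; the difference reads +1.5 kcal/mol in the gas phase and +1.6 kcal/mol in the conductor-like model of toluene and so changes by 0.1 kcal/mol.

Within the class (175 counted pairs from 187 reactions), a reaction energy shifts by 0.6 kcal/mol in the median, a difference by 0.2 kcal/mol (sizes only); eight in ten differences change by 0.3 kcal/mol at most; for the 99 pairs that can be ranked in the gas phase, the ranking in the conductor-like model of toluene is the same in 93, reversed in none and too close to call in 6; that count includes this pair.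

For a pair of the class that was not counted, take the difference as it stands in the gas phase and use that value in the conductor-like model of toluene: eight pairs out of ten stay within 0.3 kcal/mol; in 93 of the 99 ranked pairs the lower member stays the same; single reaction energies are shifted at least twice as much, 0.6 kcal/mol against 0.2 kcal/mol in the median; the counts compare one setting with the other and give no verdict on the continuum model.

The rule, applied to this pair, misses by 0.1 kcal/mol, within the 0.3 kcal/mol allowed; the pentafluorophenyl member stays the lower member, in the gas phase and in the conductor-like model of toluene.

How often such an estimate holds was counted on some computed cases of the class; for further cases it may hold less often.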